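`CC(C)CS[C:1]([O:2][CH2:4][CH:5]=[CH2:9])=[S:7]`

C1 is the carbon to look at first. It carries three heteroatoms: a sulfur with an isobutyl group on it, O2, and S7, drawn double-bonded to C1. O2 in turn carries an allyl group, with the methylene C4 on oxygen, then C5, then the terminal methylene C9. So S7 and C9 are the two ends of a chain of six atoms: S7, C1, O2, C4, C5, C9. The sulfur with the isobutyl group stands outside that chain.

The reaction as drawn is `CC(C)CS[C:1]([O:2][CH2:4][CH:5]=[CH2:9])=[S:7]>>CC(C)CS[C:1](=[O:2])[S:7][CH2:9][CH:5]=[CH2:4]`. As drawn, from left to right, this step is a concerted [3,3] rearrangement of an O-allylic thiono compound to the S-allylic thiolo compound.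

Comparing the two sides, S7-C9 forms and O2-C4 breaks. C1-O2 rises to a double bond and S7-C1 drops to a single bond. C4-C5 rises to a double bond and C5-C9 drops to a single bond. The allyl group ends up on sulfur, attached through C9. At the saddle point the reacting atoms form a ring of six atoms, in a boat.

How high is the climb to that saddle point? One saddle point can be quoted as several numbers, all correct. Which one is meant when someone says "the barrier", and how far apart do the numbers lie?

The setting, unless another is named: electronic energy, ωB97M-V/def2-TZVP//B3LYP-D3(BJ)/def2-SVP, the gas phase; a barrier is measured from the reactant at its lowest located minimum. Starting from the bare electronic energy, the calculation gives a barrier above the reactant at its lowest located minimum, in electronic energy at ωB97M-V/def2-TZVP//B3LYP-D3(BJ)/def2-SVP in the gas phase that comes to 31.4 kcal/mol. Zero-point energy is the next term, and with it the step shows a barrier above the reactant at its lowest located minimum, in electronic energy with zero-point energy at ωB97M-V/def2-TZVP//B3LYP-D3(BJ)/def2-SVP in the gas phase that comes to 29.9 kcal/mol. Going on to enthalpy, the step has a barrier above the reactant at its lowest located minimum, in enthalpy at ωB97M-V/def2-TZVP//B3LYP-D3(BJ)/def2-SVP in the gas phase that comes to 29.7 kcal/mol.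

The free energy of activation is the difference in free energy between the saddle point and the reactant, the quantity that enters the rate of a step. The harmonic treatment brings a barrier above the reactant at its lowest located minimum, in free energy (harmonic, 1 atm) at ωB97M-V/def2-TZVP//B3LYP-D3(BJ)/def2-SVP in the gas phase that comes to 30.3 kcal/mol. Two choices remain within this quantity: how the low modes are handled and which standard state applies. Treating the low modes after Grimme leaves a barrier above the reactant at its lowest located minimum, in free energy (low modes after Grimme, 1 atm) at ωB97M-V/def2-TZVP//B3LYP-D3(BJ)/def2-SVP in the gas phase that comes to 30.3 kcal/mol. A change of standard state gives a barrier above the reactant at its lowest located minimum, in free energy (harmonic, 1 M) at ωB97M-V/def2-TZVP//B3LYP-D3(BJ)/def2-SVP in the gas phase that comes to 30.3 kcal/mol. Both choices made at once give a barrier above the reactant at its lowest located minimum, in free energy (low modes after Grimme, 1 M) at ωB97M-V/def2-TZVP//B3LYP-D3(BJ)/def2-SVP in the gas phase that comes to 30.3 kcal/mol.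

From where is the count made? The reactant is one molecule, and every barrier so far starts from its lowest minimum. The minimum at the reactant end of the path is a starting point of its own. Counted from there, the step has a barrier above the minimum at the reactant end of the path, in electronic energy at ωB97M-V/def2-TZVP//B3LYP-D3(BJ)/def2-SVP in the gas phase that comes to 31.4 kcal/mol.

Where does the step lead? The step shows a reaction energy of -12.2 kcal/mol between the minima at the two ends of the path, in electronic energy at ωB97M-V/def2-TZVP//B3LYP-D3(BJ)/def2-SVP in the gas phase. The calculation also has a reaction energy of -10.9 kcal/mol between the minima at the two ends of the path, in electronic energy at B3LYP-D3(BJ)/def2-SVP in the gas phase.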